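Read as drawn, the reaction `CC(=O)/[CH:3]=[CH:8]/[CH:1]=[CH:4]\[CH:9]=[CH2:2]>>CC(=O)[C@H:3]1[CH2:2][CH:9]=[CH:4][CH:1]=[CH:8]1` places an acetyl group on C3, at one end of the reacting chain, and a bare methylene, C2, at the other end.

The step drawn here, read from left to right, is a 6 pi electrocyclic ring closure.

The reactant, `[CH2:2]=[CH:9]/[CH:4]=[CH:1]\[CH:8]=[CH:3]\C(C)=O`, is an open chain of six carbon atoms that carries the acetyl group as its one substituent. Along the chain the atoms run C3, C8, C1, C4, C9, C2, with double bonds between C3 and C8, between C1 and C4, and between C9 and C2, and with single bonds between C8 and C1 and between C4 and C9. C3 bears one hydrogen and the carbonyl carbon of the acetyl group; C8, C1, C4 and C9 each bear one hydrogen; C2 bears two. Across the double bond between C3 and C8, the acetyl group and C1 are drawn on opposite sides. Across the double bond between C1 and C4, C8 and C9 are drawn on the same side.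

One bond forms, C2-C3, and it joins the two ends of the chain. C2-C9 drops to a single bond. C4-C1 drops to a single bond, and C8-C3 does too. C9-C4 rises to a double bond, and C1-C8 does too. The acetyl group stands outside the list of changing bonds, with its carbonyl and its methyl as drawn on both sides. The product, `CC(=O)[C@@H:3]1[CH:8]=[CH:1][CH:4]=[CH:9][CH2:2]1`, holds a new ring of six carbon atoms. C3 now bears one hydrogen, the acetyl group, C2 and C8, and it is drawn as a stereocentre; C2 is now a ring methylene.

Electronic energies in the gas phase, barriers from the reactant at its lowest located minimum; both levels on geometries from B3LYP-D3(BJ)/def2-SVP.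

This step's barrier reads 30.8 kcal/mol at M06-2X/def2-TZVP and 30.6 kcal/mol at ωB97M-V/def2-TZVP, a move by -0.2 kcal/mol.

In its class, 171 steps computed alike, the same change comes to -0.4 kcal/mol in the median and to between -1.0 kcal/mol and +0.2 kcal/mol in eight of ten: this step lies inside that span.

Between M06-2X/def2-TZVP and ωB97M-V/def2-TZVP the class's median move is small, -0.4 kcal/mol: on a next step of this class computed alike it is the allowance that counts: 0.6 kcal/mol around the barrier at M06-2X/def2-TZVP with the median added, as in eight of ten or more of these steps.

Held against this step: the sum, 30.4 kcal/mol, lies 0.2 kcal/mol from the barrier at ωB97M-V/def2-TZVP, 30.6 kcal/mol: inside the allowance.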